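`N[C:4](O)([OH:5])[CH:8]1O[CH2:7]1`

Four atoms make the ring I have to watch: C4, O5, C8 and C7. Each bond around that ring changes. I write the reaction down: `N[C:4](O)([OH:5])[CH:8]1O[CH2:7]1>>N[C:4]1(O)[CH2:7]O[CH:8]1[OH:5]`. I read the left side. C4 carries an amino group, two hydroxyl groups and C8. O5 is the oxygen of one of those hydroxyl groups. C8 and C7 share a three-membered ring with an oxygen atom. Now the right side. C4, C7, that ring oxygen and C8 make a four-membered ring. O5 stands on C8 as a hydroxyl group, and the amino group and the other hydroxyl group stay on C4. So I can list the changes. C4-C7 forms. C8-O5 forms. C8-C7 breaks. C4-O5 breaks. Two bonds form and two break. O5 has moved from C4 to C8, and C7 has moved from C8 to C4. That much I can read off the drawing. What stays open is how it runs.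

I fix my terms now. The level is B3LYP-D3(BJ)/def2-SVP in the gas phase and the energies are given in electronic energy, unless something else is named; a barrier is counted from the minimum at the reactant end of the path. By bond order is meant the Wiberg bond order in the IAO basis.

I go along the path now. I look at O5 and its two carbons, C4 and C8, and at C8-C7 and C4-C7 too. 26% into the stretch of the path in which the bonds change, the electronic energy at B3LYP-D3(BJ)/def2-SVP in the gas phase stands at 57.5 kcal/mol above the minimum at the reactant end of the path; C4-C7 is 2.53 Å long (bond order 0.01), C8-O5 is 2.12 Å long (0.08), C8-C7 is 1.52 Å long (0.91), C4-O5 is 2.08 Å long (0.47).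

Now I go to the top. Where does the transition state lie? The transition state comes at 46% of the stretch of the path in which the bonds change. How high does it stand? The calculation gives a barrier of 83.9 kcal/mol in electronic energy above the minimum at the reactant end of the path at B3LYP-D3(BJ)/def2-SVP in the gas phase. Right beside it I set a barrier of 88.1 kcal/mol in electronic energy above the minimum at the reactant end of the path at ωB97M-V/def2-TZVP//B3LYP-D3(BJ)/def2-SVP in the gas phase. How far have the four bonds come there? Judged by how far the bond changes have come at the transition state, 48% on average (under 40% early, over 60% late), the transition state is central; the per cent of the stretch says where it lies on the way, which is another measure. Which new bond has come further at that point, C8-O5 or C4-C7? At the transition state, C8-O5 is further along than C4-C7. And of the two breaking bonds, which has come further there, C4-O5 or C8-C7? C4-O5 is further along than C8-C7 at the transition state.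

I go on toward the product side and look at C8-O5 and C4-C7, the two new bonds. 76% into the stretch of the path in which the bonds change, the electronic energy at B3LYP-D3(BJ)/def2-SVP in the gas phase stands at 47.1 kcal/mol above the minimum at the reactant end of the path; C4-C7 is 2.25 Å long (bond order 0.61), C8-O5 is 1.39 Å long (0.99), C8-C7 is 2.14 Å long (0.04), C4-O5 is 2.38 Å long (0.04). At 76% of that stretch the path is not yet at its end: the energy there lies 49.4 kcal/mol above the minimum at the product end of the path. For the step as drawn, the calculation has a reaction energy in electronic energy between the minima at the two ends of the path at B3LYP-D3(BJ)/def2-SVP in the gas phase that comes to -2.3 kcal/mol.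

Do the four bonds change together or one after the other? Along the path C8-O5 lags behind C4-O5. Along the path C4-C7 lags behind C4-O5, and along the path C4-C7 lags behind C8-C7. The path has a single stage.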